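`[O-][S@@+](Cc1cc[c:4]([Br:3])cc1)c1ccc2ccccc2c1.[Cu:1]<-1([N:2]2CCCC2=O)<-[n]2c(cccc2)-c2[n]1cccc2`

I start with what stays the same. The sulfur centre keeps its oxygen, its naphthalene ring and its configuration on both sides. The methylene still joins that sulfur to a benzene ring. The lactam ring stays whole, with its carbonyl beside N2. The bipyridine rings stay whole too.

Now I draw the step, a copper complex of bipyridine and pyrrolidinone with a bromobenzyl naphthyl sulfoxide: `[O-][S@@+](Cc1cc[c:4]([Br:3])cc1)c1ccc2ccccc2c1.[Cu:1]<-1([N:2]2CCCC2=O)<-[n]2c(cccc2)-c2[n]1cccc2>>[Cu:1]<-1(<-[n]2ccccc2-c2cccc[n]12)([c:4]1ccc(cc1)C[S@@+](c1ccc2ccccc2c1)[O-])([Br:3])[N:2]1CCCC1=O`. Behind both energies and geometries stands a neural network potential named OrbMol v2. I read the labels first. At the start Cu1 carries bipyridine and a deprotonated pyrrolidinone. N2 is the lactam nitrogen. C4 is a carbon of the benzene ring, para to the methylene, and it carries Br3. As the drawing has it, Cu1-C4 and Cu1-Br3 form while C4-Br3 breaks. The step is the cleavage of an aryl-halogen bond at a neutral copper complex, an oxidative addition. The sulfoxide end rides along as a spectator. This is a single step of the cycle, from a complex treated as already formed.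

Now I list what the drawing leaves open. Where does the aryl bromide sit at the start? At the start the two drawn molecules form a single complex. The aryl halide is not yet bound to Cu1 at the start, and its approach is part of the climb. Which spin state do I assign? The complex was taken as a singlet throughout.

What shape do I get at each point? I take the breaking bond first. How far apart do C4 and Br3 come? At the top of the barrier C4-Br3 stands at 2.25 Å; it is 1.90 Å in the starting form and 3.05 Å in the final form. How does the metal take up the aryl carbon and the bromine? Cu1-C4 is 2.05 Å at the top of the barrier and 1.89 Å in the final form. At the top of the barrier Cu1-Br3 is 2.38 Å, in the final form 2.33 Å. Does the lactam nitrogen keep its hold? Cu1-N2 is 1.96 Å at the top of the barrier and 1.88 Å in the final form. I turn to the angles at Cu1. At the top of the barrier the angle C4-Cu1-Br3 is 60°, in the final form 92°. The angle N2-Cu1-C4 is 92° at the top of the barrier and 80° in the final form.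

Now the energies. How tall is the climb, and where does it end? OrbMol v2 was fitted to ωB97M-V/def2-TZVPD; a small network trained at that level on like steps corrected the electronic energies. The electronic energies hold no zero-point energy. Values are gas-phase electronic energy, counted from the starting form. The step has a 30.1 kcal/mol barrier. The barrier starts from a single conformer and arrangement of the partners, and a lower one may exist. The end lies 19.6 kcal/mol above the start. My last number is 10.5 kcal/mol for the reverse step. At the end of this step one nitrogen of the chelating ligand is held only loosely by copper.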